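What becomes of each atom in this step, `C=CC[N:1]=[N+:3]=[N-:5].O=[N+]([O-])[C:4]1=[CH:2]CCC1>>C=CC[N:1]1[N:3]=[N:5][C@H:2]2CCC[C@@:4]12[N+](=O)[O-]`?

Begin with the groups on the reacting atoms. In allyl azide, N1 carries the allyl chain through its methylene carbon, N3 is the central nitrogen with a formal plus charge, and N5 is the terminal nitrogen with a formal minus charge. In nitrocyclopentene, C4 carries the nitro group and has no hydrogen, C2 carries one hydrogen, and the two are joined by the ring's double bond.

The step drawn here, read from left to right, is a 1,3-dipolar cycloaddition of an azide to an alkene.

The product side holds one bicyclic molecule. N1 forms a new bond to C4, and N5 forms a new bond to C2. These two new bonds close a five-membered ring of N1, N3, N5, C2 and C4, a triazoline, fused to the cyclopentane ring along C4-C2, which drops to a single bond. N1-N3 drops to a single bond as well. The formal charges on N3 and N5 are gone. C4 now bears the nitro group and N1, C2 bears its hydrogen and N5, and the drawing gives each of these two carbons a defined configuration.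

Reaction energies are differences between the separate, relaxed molecules of the two sides; only the level of the energy changes: the geometries are those of B3LYP-D3(BJ)/def2-SVP; electronic energies in the gas phase are used throughout. From B3LYP-D3(BJ)/def2-SVP to B3LYP-D3(BJ)/def2-TZVP this step's reaction energy goes from -33.6 kcal/mol to -24.8 kcal/mol; the shift is +8.8 kcal/mol. Within the class, over 636 counted steps, the shift has a median of +6.8 kcal/mol, eight of ten from +6.1 kcal/mol to +8.1 kcal/mol; this step is among those counted and lies over that span. As to a further step of the class, the reaction energy at B3LYP-D3(BJ)/def2-TZVP is estimated as the one at B3LYP-D3(BJ)/def2-SVP plus 6.8 kcal/mol, allowing 1.3 kcal/mol, that span's farthest reach from its median; the margin tells how well the one level can stand in for the other in this class, not how accurate either is. Applied to this step, the rule turns -33.6 kcal/mol into -26.8 kcal/mol (plus 6.8 kcal/mol); the value computed at B3LYP-D3(BJ)/def2-TZVP is -24.8 kcal/mol; 2.0 kcal/mol apart, outside the margin. On the same geometries the more reliable ωB97M-V/def2-TZVP gives this step a reaction energy of -35.8 kcal/mol.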